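`[N-:5]=[N+:8]=[O:6].C[C:4](C)=[CH:1]C(=O)C(F)(F)F>>C[C:4]1(C)[N:5]=[N:8][O:6][C@H:1]1C(=O)C(F)(F)F`

`[N-:5]=[N+:8]=[O:6].COC[CH:1]=[C:4](C)C>>COC[C@@H:1]1[O:6][N:8]=[N:5][C:4]1(C)C`

One class holds both reactions shown: taken from left to right as drawn, either one is a 1,3-dipolar cycloaddition of nitrous oxide to an alkene.

The single change between the two structures lies on C1: the trifluoroacetyl member carries a trifluoroacetyl group there, the methoxymethyl member a methoxymethyl group. On the left-hand side of each reaction stand two molecules. One is nitrous oxide, the open chain N5, N8, O6, with a negative formal charge on N5 and a positive one on N8. The other is an alkene whose double bond joins C1 to C4; C4 bears two methyl groups, and C1 bears one hydrogen and the group that is changed. On the right-hand side stands one molecule, a five-membered ring running C1, O6, N8, N5, C4 and back to C1, with no formal charges. In both members the right-hand side has two bonds that the left-hand side lacks, O6-C1 and N5-C4. C1-C4 drops to a single bond, and O6-N8 drops to a single bond. The trifluoroacetyl group is attached to C1 through its carbonyl carbon, the methoxymethyl group through its methylene carbon. On both sides of each reaction the group therefore sits directly on an atom whose bonds change; in the ring, C1 lies between O6 and C4.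

Reactants and products keep the structures optimised at B3LYP-D3(BJ)/def2-SVP, at whichever level their energy is computed; either member's reaction energy is a difference between the separate, relaxed molecules of the two sides: right-hand side less left-hand side; lower means more negative or less positive, and a lower member is named only where the two differ by more than 1.0 kcal/mol; neither the kind of energy nor the medium changes: each number is an electronic reaction energy in the gas phase.

At B3LYP-D3(BJ)/def2-SVP the trifluoroacetyl member shows a reaction energy of -0.1 kcal/mol, the methoxymethyl member one of -10.6 kcal/mol; the difference comes to 10.5 kcal/mol, and the lower value belongs to the methoxymethyl member.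

The trifluoroacetyl member's reaction energy at ωB97M-V/def2-TZVP amounts to -6.2 kcal/mol, the methoxymethyl member's to -15.4 kcal/mol; the difference comes to 9.2 kcal/mol, and the lower value belongs to the methoxymethyl member.

The difference, the methoxymethyl member's reaction energy less the trifluoroacetyl member's, is itself a reaction energy: that of a formal exchange, the methoxymethyl member's reaction run forwards and the trifluoroacetyl member's run backwards.

The trifluoroacetyl member's reaction energy shifts by -6.1 kcal/mol between B3LYP-D3(BJ)/def2-SVP and ωB97M-V/def2-TZVP; the methoxymethyl member's shifts by -4.8 kcal/mol: the difference goes from -10.5 kcal/mol to -9.2 kcal/mol, a change of 1.3 kcal/mol.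

From 216 reactions of this class 245 pairs were formed and counted: the median shift of a reaction energy is 4.7 kcal/mol in size, the median change of a difference 0.6 kcal/mol; eight in ten differences change by 1.0 kcal/mol or less; a lower member is named at B3LYP-D3(BJ)/def2-SVP in 179 pairs; at ωB97M-V/def2-TZVP that member stays lower in 163, gives way in none, and the call is too close in 16; this pair is one of the pairs counted for the class.

On a further pair from this class, no correction is applied: the difference at B3LYP-D3(BJ)/def2-SVP is taken over at ωB97M-V/def2-TZVP, and eight times out of ten that misses by 1.0 kcal/mol or less; in 163 of the 179 ranked pairs the lower member stays the same; a difference changes by 0.6 kcal/mol in the median, a reaction energy on its own shifts by 4.7 kcal/mol: at least twice as much; whether either level is right in itself, these counts do not say.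

The rule, applied to this pair, misses by 1.3 kcal/mol, outside the 1.0 kcal/mol allowed; the ranking is the same both times: the methoxymethyl member lies lower at B3LYP-D3(BJ)/def2-SVP and at ωB97M-V/def2-TZVP.

How often such an estimate holds was counted on some computed cases of the class; for further cases it may hold less often.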